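Let us put the step on the board: `CO[C:9](=[CH2:3])[CH-:1][N+:4]#[C:5]C(F)(F)F>>CO[C:9]1=[CH:1][N:4]=[C:5](C(F)(F)F)[CH2:3]1`. We start with what sits around the reacting atoms. C5 carries the trifluoromethyl group and is bound to N4, which bears the formal positive charge. C1, the neighbour of N4, holds one hydrogen and the formal negative charge. C9 carries the methoxy group and links C1 to C3, a methylene end. C5-C3 forms as the new bond. C1-C9 rises to a double bond, N4-C5 drops from a triple to a double bond, and C9-C3 drops to a single bond. The product is a five-membered ring with one nitrogen in it. The step drawn here, read from left to right, is a 1,5-electrocyclisation of a C-vinyl nitrile ylide.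

How high is the saddle point between these two structures? And which number do we mean by the barrier, once the kind of energy, the level and the medium can each be changed? We fix our convention: unless the sentence names something else, read every energy as electronic energy at ωB97M-V/def2-TZVP on geometries from B3LYP-D3(BJ)/def2-SVP in the gas phase and every barrier as measured from the reactant at its lowest located minimum. The calculation gives a barrier that comes to 13.0 kcal/mol above the reactant at its lowest located minimum, in electronic energy at ωB97M-V/def2-TZVP//B3LYP-D3(BJ)/def2-SVP in the gas phase.

Now we walk through the kinds of energy, one rung at a time. The first rung is zero-point energy, with a barrier that comes to 12.7 kcal/mol above the reactant at its lowest located minimum, in electronic energy with zero-point energy at ωB97M-V/def2-TZVP//B3LYP-D3(BJ)/def2-SVP in the gas phase. Enthalpy is the next rung, and there we find a barrier that comes to 12.1 kcal/mol above the reactant at its lowest located minimum, in enthalpy at ωB97M-V/def2-TZVP//B3LYP-D3(BJ)/def2-SVP in the gas phase. Free energy comes after it, with a barrier that comes to 14.1 kcal/mol above the reactant at its lowest located minimum, in free energy (harmonic, 1 atm) at ωB97M-V/def2-TZVP//B3LYP-D3(BJ)/def2-SVP in the gas phase. The treatment of the low modes is the next thing to vary, and it yields a barrier that comes to 13.4 kcal/mol above the reactant at its lowest located minimum, in free energy (low modes after Grimme, 1 atm) at ωB97M-V/def2-TZVP//B3LYP-D3(BJ)/def2-SVP in the gas phase.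

For a dissolved species, the standard state of a free energy is the fixed concentration at which that species is taken to stand, where a gas is referred to a fixed pressure. With that standard state on the board, we write a barrier that comes to 14.1 kcal/mol above the reactant at its lowest located minimum, in free energy (harmonic, 1 M) at ωB97M-V/def2-TZVP//B3LYP-D3(BJ)/def2-SVP in the gas phase.

What happens when we hold the structures still and change the level? In the calculation, on the geometries optimised at B3LYP-D3(BJ)/def2-SVP, the saddle point's and those of the minima on both sides, the barrier in electronic energy above the reactant at its lowest located minimum in the gas phase comes to 13.8 kcal/mol at B3LYP-D3(BJ)/def2-SVP, 15.0 kcal/mol at M06-2X/6-311+G(d,p), 15.7 kcal/mol at M06-2X/def2-TZVP, 14.6 kcal/mol at ωB97X-D/def2-TZVP and 13.0 kcal/mol at ωB97M-V/def2-TZVP. Taking two of them against the level of the geometries, from B3LYP-D3(BJ)/def2-SVP to M06-2X/def2-TZVP//B3LYP-D3(BJ)/def2-SVP the barrier, counted from the reactant at its lowest located minimum, rises by 1.9 kcal/mol; both barriers are in electronic energy in the gas phase. Next, from B3LYP-D3(BJ)/def2-SVP to ωB97X-D/def2-TZVP//B3LYP-D3(BJ)/def2-SVP the barrier, counted from the reactant at its lowest located minimum, moves by 0.8 kcal/mol: the two values count as about the same; both barriers are in electronic energy in the gas phase.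

Last we surround the molecule with a continuum, once for each of two solvents. At B3LYP-D3(BJ)/def2-SVP, in electronic energy, the SMD (solvation model based on density) continuum model of acetonitrile in place of the gas phase moves the barrier, counted from the reactant at its lowest located minimum, by 0.0 kcal/mol: the two values count as about the same. At B3LYP-D3(BJ)/def2-SVP, in electronic energy, the SMD (solvation model based on density) continuum model of toluene in place of the gas phase moves the barrier, counted from the reactant at its lowest located minimum, by 0.4 kcal/mol: the two values count as about the same.

That leaves the question of where the step leads, down at the closed ring. The step has a reaction energy that comes to -46.3 kcal/mol between the minima at the two ends of the path, in electronic energy at ωB97M-V/def2-TZVP//B3LYP-D3(BJ)/def2-SVP in the gas phase.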